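Bonds to make and break, as drawn in `C[C:10](c1cccc(C#N)c1)=[CH2:2].C[C:3](=[O:6])[O:4][OH:8]>>C[C@@:10]1(c2cccc(C#N)c2)[CH2:2][O:8]1.C[C:3]([OH:6])=[O:4]`: C2-O8, C10-O8 and H8-O6 form, while O8-H8 and O8-O4 break. Reading the alkene, C10 carries the methyl group and the ring with the cyano group, and C2 is the methylene end. On the peracid, O8 is the peroxide oxygen holding H8, O4 is the other peroxide oxygen, bonded to C3, and O6 is the carbonyl oxygen on C3. On the product side, C2, C10 and O8 make a three-membered ring, and the former H8 sits on O6. C2-C10 drops to a single bond, C3-O6 drops to a single bond, and O4-C3 rises to a double bond. The step drawn here, read from left to right, is an epoxidation of an alkene by a peracid (the Prilezhaev reaction).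

Note for later: the saddle point and the minima on both sides were optimised at B3LYP-D3(BJ)/def2-SVP, and every other level here is a single point on those geometries. Open questions: how high is the saddle point, and how far apart do the levels put that number? Unless the sentence names something else, read every energy as electronic energy at B3LYP-D3(BJ)/def2-SVP in the gas phase and every barrier as measured from the separated molecules.

Shifts before barriers, to keep the differences in view. With the functional of the geometry kept and only the basis set swapped, with B3LYP-D3(BJ)/def2-SVP as the reference, B3LYP-D3(BJ)/def2-TZVP//B3LYP-D3(BJ)/def2-SVP gives a barrier, counted from the separated molecules, that is 1.5 kcal/mol higher, in electronic energy in the gas phase. With both functional and basis set swapped, with B3LYP-D3(BJ)/def2-SVP as the reference, ωB97X-D/6-311+G(d,p)//B3LYP-D3(BJ)/def2-SVP gives a barrier, counted from the separated molecules, that is 9.1 kcal/mol higher, in electronic energy in the gas phase. Back on the basis set of the geometry, with only the functional swapped, with B3LYP-D3(BJ)/def2-SVP as the reference, ωB97X-D/def2-SVP//B3LYP-D3(BJ)/def2-SVP gives a barrier, counted from the separated molecules, that is 10.9 kcal/mol higher, in electronic energy in the gas phase.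

Now the barriers themselves, with the levels in the same order. Level after level on the same structures (the saddle point and the minima on both sides, from B3LYP-D3(BJ)/def2-SVP), the barrier in electronic energy above the separated molecules in the gas phase reads 11.7 kcal/mol at B3LYP-D3(BJ)/def2-SVP, 13.2 kcal/mol at B3LYP-D3(BJ)/def2-TZVP, 20.8 kcal/mol at ωB97X-D/6-311+G(d,p) and 22.6 kcal/mol at ωB97X-D/def2-SVP.

What about the two ends of the step, the separated reactants and the separated products? The geometry's own level assigns the step a reaction energy of -48.4 kcal/mol in electronic energy between the separate, relaxed molecules of the two sides at B3LYP-D3(BJ)/def2-SVP in the gas phase. With the basis set swapped, the step has a reaction energy of -45.3 kcal/mol in electronic energy between the separate, relaxed molecules of the two sides at B3LYP-D3(BJ)/def2-TZVP//B3LYP-D3(BJ)/def2-SVP in the gas phase. With both swapped, the entry for the step is a reaction energy of -53.0 kcal/mol in electronic energy between the separate, relaxed molecules of the two sides at ωB97X-D/6-311+G(d,p)//B3LYP-D3(BJ)/def2-SVP in the gas phase. With only the functional swapped, the step has a reaction energy of -54.7 kcal/mol in electronic energy between the separate, relaxed molecules of the two sides at ωB97X-D/def2-SVP//B3LYP-D3(BJ)/def2-SVP in the gas phase.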